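Bonds to make and break, as drawn in `COC(=O)Cc1cc[n:6]cc1.C[C:1](=[O:5])[O:9][OH:4]>>COC(=O)Cc1cc[n+:6]([O-:4])cc1.C[C:1]([OH:5])=[O:9]`: N6-O4 and H4-O5 form, O4-H4 and O4-O9 break. The step drawn here, read from left to right, is an oxidation of a pyridine at nitrogen to its N-oxide by a peracid.

Left side, for my notes. The pyridine is `COC(=O)Cc1cc[n:6]cc1`, the methyl ester of pyridylacetic acid: a six-membered ring with one nitrogen, and on the ring carbon opposite that nitrogen a methylene group bearing the ester. In this molecule N6 has no formal charge and no substituent. The peracid is peracetic acid, `C[C:1](=[O:5])[O:9][OH:4]`, where an acetyl group is joined through O9 to O4, and O4 carries H4. At C1 there is a double bond to O5 and a single bond to O9.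

Right side. The N-oxide is `COC(=O)Cc1cc[n+:6]([O-:4])cc1`. As drawn, N6 carries a formal plus charge and O4 a formal minus charge, and the molecule as a whole is neutral. O4 keeps neither of its two bonds from the left side; N6 is its one partner on the right. The second product is acetic acid, `C[C:1]([OH:5])=[O:9]`. Watch the two oxygens on C1 here. O9, the inner peroxide oxygen of the peracid, is now the carbonyl oxygen, and O5, the peracid's carbonyl oxygen, is now the hydroxyl oxygen holding H4. C1-O5 drops to a single bond, and O9-C1 rises to a double bond.

The geometries, the harmonic frequencies and the energies all come from one level, B3LYP-D3(BJ)/def2-SVP in the gas phase; for both reaction energies the reactant side's energy is taken off the product side's: a difference between the separate, relaxed molecules of the two sides; throughout this class two molecules become two others. The electronic reaction energy of this step, -25.7 kcal/mol, becomes -25.3 kcal/mol with zero-point energy: the correction amounts to +0.4 kcal/mol. Zero-point energy is what vibrations hold even at absolute zero: the correction is the product side's zero-point energy less the reactant side's. Whatever the class, over 2,071 computed steps in which two molecules become two others, the largest with 23 non-hydrogen atoms, the correction has a median of +1.2 kcal/mol, and four in five lie between -0.2 kcal/mol and +1.8 kcal/mol; for a step whose class is not counted, that gives: electronic reaction energy plus 1.2 kcal/mol, margin 1.4 kcal/mol. A step run backwards has the opposite correction, though, so that estimate holds only for steps like those counted. For the 58 steps counted in this class alone the correction has a median of +0.6 kcal/mol and spans +0.5 kcal/mol to +0.7 kcal/mol in four cases of five; this step lies under that range. To estimate the reaction energy with zero-point energy of a further step of this class, add 0.6 kcal/mol to its electronic reaction energy and allow 0.1 kcal/mol, that range's farthest reach from its median; it is the correction's spread that the margin measures: how accurate the reaction energy is at this level is another matter. For this step the count of molecules alone leads to -24.5 kcal/mol, the calculation to -25.3 kcal/mol: a gap of 0.8 kcal/mol, inside the count's margin of 1.4 kcal/mol. By the class's rule the estimate is -25.7 kcal/mol plus 0.6 kcal/mol, or -25.1 kcal/mol: a gap of 0.2 kcal/mol to the computed -25.3 kcal/mol, outside that rule's margin of 0.1 kcal/mol; of the two the class's rule lands nearer.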